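`O=[N+]([O-])c1ccc(-[n:6]2[c:7](=O)[o:8][c:3](-c3ccccc3)[n:9]2)cc1`

Two bonds have to break, C3-O8 and N6-C7, and none has to be made between atoms that start unbonded. On the board we have `O=[N+]([O-])c1ccc(-[n:6]2[c:7](=O)[o:8][c:3](-c3ccccc3)[n:9]2)cc1>>O=[C:7]=[O:8].O=[N+]([O-])c1ccc([N-:6][N+:9]#[C:3]c2ccccc2)cc1`. As drawn, from left to right, this step is a loss of carbon dioxide from a 1,3,4-oxadiazol-2(3H)-one to a nitrile imine.

Let us read the left side slowly. The reactant, `O=[c:7]1[o:8][c:3](-c2ccccc2)[n:9][n:6]1-c1ccc([N+](=O)[O-])cc1`, is a five-membered ring of two nitrogens, one oxygen and two carbons. One ring carbon carries a carbonyl oxygen, the other carries a phenyl group, and one ring nitrogen carries a nitrophenyl group. Walking round the ring with the labels, we go N6, C7, O8, C3, N9 and back to N6. C7 is the carbonyl carbon, C3 bears the phenyl group, N6 bears the nitrophenyl group, and N9 carries no substituent.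

Now the right side. Cut C3-O8 and N6-C7 and the ring comes apart into two fragments. C7 and O8 leave with the carbonyl oxygen as `O=[C:7]=[O:8]`, and C7-O8 rises to a double bond. N6, N9 and C3 remain as a chain in `O=[N+]([O-])c1ccc([N-:6][N+:9]#[C:3]c2ccccc2)cc1`, with an aryl group at each end. There N6 carries the formal negative charge and N9 the formal positive charge. C3-N9 is drawn double in the ring and triple on the right.

We fix our terms for the walk along the path. For the energies, barriers are counted from the minimum at the reactant end of the path; unless something else is named they are given in electronic energy, in the gas phase, at B3LYP-D3(BJ)/def2-SVP. For the bonds, by bond order is meant the Wiberg bond order in the IAO basis, by charge the IAO charge. The path has a single stage.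

Our gaze goes to C3-O8 and N6-C7, the two ring bonds that have to break. 2% into the stretch of the path in which the bonds change, the electronic energy at B3LYP-D3(BJ)/def2-SVP in the gas phase stands at 12.1 kcal/mol above the minimum at the reactant end of the path; C3-O8 is 1.49 Å long (bond order 0.95), N6-C7 is 1.42 Å long (1.06).

Where does the transition state lie? The transition state comes at 56% of the stretch of the path in which the bonds change.

We look again at C3-O8 and N6-C7, where O8 parts from C3 and N6 parts from C7. 56% into the stretch of the path in which the bonds change, the electronic energy at B3LYP-D3(BJ)/def2-SVP in the gas phase stands at 52.3 kcal/mol above the minimum at the reactant end of the path; C3-O8 is 2.26 Å long (bond order 0.16), N6-C7 is 1.80 Å long (0.50). The point at 56% of that stretch is not the path's end: its energy stands 18.0 kcal/mol above the minimum at the product end of the path. The calculation gives a 34.3 kcal/mol reaction energy in electronic energy between the minima at the two ends of the path at B3LYP-D3(BJ)/def2-SVP in the gas phase.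

How high is the barrier? The climb comes out as a barrier of 52.3 kcal/mol in electronic energy above the minimum at the reactant end of the path at B3LYP-D3(BJ)/def2-SVP in the gas phase, and beside it stands a barrier of 58.8 kcal/mol in electronic energy above the minimum at the reactant end of the path at ωB97M-V/def2-TZVP//B3LYP-D3(BJ)/def2-SVP in the gas phase.

How far have the bond changes come at the transition state? Judged by how far the bond changes have come, the transition state is late.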